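`N#Cc1cccc(-c2ccc[n:2][c:6]2[N:1]=[N+:8]=[N-:5])c1`

An azide group sits on C6 of a pyridine ring, and C6 stands directly beside the ring nitrogen N2; on the other side of C6, the neighbouring ring carbon carries a phenyl ring with a cyano group in its meta position: `N#Cc1cccc(-c2ccc[n:2][c:6]2[N:1]=[N+:8]=[N-:5])c1>>N#Cc1cccc(-c2ccc[n:2]3[c:6]2[n:1][n:8][n:5]3)c1`. As drawn, from left to right, this step is an azide-tetrazole ring closure.

The left-hand molecule is an aryl azide: a chain of three nitrogens, N1, N8 and N5, tied to the pyridine ring through N1. In the drawing, N8 carries a formal plus charge and the chain end N5 a formal minus charge. N2 is a pyridine-type nitrogen with a lone pair, and it carries no substituent on this side.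

The right-hand molecule is a neutral bicycle, with no formal charge anywhere in the drawing. A six-membered ring shares an edge with a five-membered ring made of one carbon and four nitrogens. The new bond is N2-N5, which joins the chain end to the ring nitrogen and closes the five-membered ring. C6 and N2 are the two atoms that the rings share. C6-N1, a single bond on the left, rises to a double bond, and N1-N8 drops from a double to a single bond, when the right-hand side is drawn with alternating bonds. No bond breaks, and no atom enters or leaves: the two sides are isomers.

Throughout this class one molecule becomes another; the geometries, the harmonic frequencies and the energies all come from one level, B3LYP-D3(BJ)/def2-SVP in the gas phase; a reaction energy here is the product side's energy less the reactant side's, taken between the reactant and the product, each at its lowest located minimum. This step's reaction energy: -1.0 kcal/mol in electronic energy, 0.2 kcal/mol with zero-point energy; the correction is +1.2 kcal/mol. Every vibration keeps some energy even at absolute zero, its zero-point energy; the number of molecules stays the same, so no free motion is traded for vibration: the correction comes from vibrations that have grown stiffer or softer. Over all 14,077 computed steps in which one molecule becomes another, whatever their class, none larger than 26 non-hydrogen atoms, the correction has a median of 0.0 kcal/mol, and four in five lie between -0.9 kcal/mol and +1.8 kcal/mol; without a class to go by, the estimate is the electronic reaction energy itself, give or take 1.8 kcal/mol. +1.0 kcal/mol is the median correction of 401 counted steps of this one class; four in five of them lie from +0.9 kcal/mol to +1.7 kcal/mol; this step lies inside that range. On a further step of the class the estimate of the reaction energy with zero-point energy is its electronic reaction energy plus 1.0 kcal/mol, give or take 0.7 kcal/mol (how far that range reaches from its median); neither margin says how accurate a reaction energy is at this level: each measures the spread of the correction. Here the rule by the count of molecules leaves -1.0 kcal/mol as it stands, and the calculation gives 0.2 kcal/mol: a gap of 1.2 kcal/mol, inside that rule's margin of 1.8 kcal/mol. Worked with the class's median, -1.0 kcal/mol plus 1.0 kcal/mol comes to 0.0 kcal/mol, 0.2 kcal/mol from the computed 0.2 kcal/mol, inside the class's margin of 0.7 kcal/mol; on this step the class's rule is the closer of the two. This step's electronic reaction energy is better taken from ωB97M-V/def2-TZVP, which on the same geometries gives -5.7 kcal/mol. With zero-point energy that makes -4.5 kcal/mol, which is downhill, not uphill.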